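`C1=[C:7]([N:2]=[C:9]2CC2)[CH2:6]1`

The ring of four reacting atoms at the saddle point, made up of C6, C7, N2 and C9, belongs to this step: `C1=[C:7]([N:2]=[C:9]2CC2)[CH2:6]1>>C1=[C:7]=[N:2][C:9]2(CC2)[CH2:6]1`. The steps of one class all share one pattern of changing bonds between the same elements; in this step a carbon-carbon bond forms, a carbon-carbon bond breaks, a carbon-nitrogen single bond becomes a double bond and a carbon-nitrogen double bond becomes a single bond; the members are steps that start from one molecule, taken from two public data sets and computed anew. In the steps of one class the same bonds change and the same ones share an atom; the members have at most 10 non-hydrogen atoms.

The reactant is one molecule with two three-membered carbon rings joined through a nitrogen. The first ring is a cyclopropene: C7 is one end of its carbon-carbon double bond, the other end is a carbon carrying one hydrogen, and C6 is the methylene carbon bonded to both. C7 bears no hydrogen and carries N2 as its substituent. N2 is double-bonded to C9, which makes the molecule an imine, and C9 belongs to the second ring, a cyclopropane with two methylene carbons. In the step, the new bond C6-C9 forms and C6-C7 breaks. C7-N2 rises to a double bond and C9-N2 drops to a single bond. The product is a five-membered ring of C6, C7, N2, C9 and the hydrogen-bearing alkene carbon. In it, C7 now bears two double bonds, one to carbon and one to N2, as a cyclic ketenimine, and C9 is a spiro centre bearing N2, C6 and the two cyclopropane carbons.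

In this class one molecule passes through the saddle point; level, geometries and harmonic frequencies: B3LYP-D3(BJ)/def2-SVP, gas phase; both barriers count from the minimum at the reactant end of the path. No vibration is ever at rest; what all of them keep at absolute zero is the zero-point energy, and its change enters the barrier. This step's barrier is 53.4 kcal/mol in electronic energy and 51.7 kcal/mol with zero-point energy: a correction of -1.7 kcal/mol. Four in five of 139 counted steps of the class show a correction from -3.7 kcal/mol to -1.7 kcal/mol, median -2.6 kcal/mol; this step's correction lies at the upper end of that range. The rule to carry over: electronic barrier less 2.6 kcal/mol gives the barrier with zero-point energy, within 1.1 kcal/mol for at least four in five counted steps. The rule's answer for this step is 50.8 kcal/mol, the calculated barrier 51.7 kcal/mol; they part by 0.9 kcal/mol: inside the margin.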